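`O=[C:2]1[CH2:5]/[C:9](=C/OC(F)(F)F)[O:4]1>>O=[C:2]=[O:4].FC(F)(F)OC=[C:9]=[CH2:5]`

`O=[C:2]1[CH2:5]/[C:9](=C/c2ccncc2)[O:4]1>>O=[C:2]=[O:4].C(c1ccncc1)=[C:9]=[CH2:5]`

Each of the two reactions drawn here, read from left to right, is a loss of carbon dioxide from a 4-alkylidene beta-lactone to an allene.

The trifluoromethoxy member and the 4-pyridyl member differ in one group, the one on the alkene carbon outside the ring. In the trifluoromethoxy member that carbon carries an oxygen bearing a carbon with three fluorines; in the 4-pyridyl member it carries a pyridine ring, attached through the ring carbon opposite its nitrogen. Each reactant is built on a four-membered ring of three carbons and one oxygen. In that ring, C2 is the carbonyl carbon, C5 is a methylene, C9 carries the alkene, and O4 links C9 to C2. In both reactions C5-C2 breaks and O4-C9 breaks. No bond forms between atoms that were apart; C5-C9 rises to a double bond and C2-O4 rises to a double bond. The changed group stands on the alkene carbon bonded to C9: it sits next to a reacting atom, and none of its own bonds changes. C2 leaves with O4 and the carbonyl oxygen as carbon dioxide. C5, C9 and the alkene carbon stay joined as an allene, with the changed group on its end carbon.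

The barriers are given at B3LYP-D3(BJ)/def2-SVP, in the gas phase, all of them; either member's barrier starts from the reactant at its lowest located minimum; no structure is optimised anew for the other kind of energy: geometries and harmonic frequencies are those of B3LYP-D3(BJ)/def2-SVP; no lower barrier is named where the two lie within 1.0 kcal/mol; 298.15 K and 1 atm, ideal gas, are the conditions of the free energies.

In electronic energy the calculation gives 54.5 kcal/mol for the trifluoromethoxy member and 49.3 kcal/mol for the 4-pyridyl member; between the two lies a gap of 5.2 kcal/mol, the 4-pyridyl member being the lower.

In free energy the barrier is 50.7 kcal/mol for the trifluoromethoxy member and 44.9 kcal/mol for the 4-pyridyl member; the gap is 5.8 kcal/mol, and the lower barrier is the 4-pyridyl member's.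

The change from electronic energy to free energy moves the trifluoromethoxy member's barrier by -3.8 kcal/mol and the 4-pyridyl member's by -4.4 kcal/mol; taken as the 4-pyridyl member's barrier less the trifluoromethoxy member's, the gap is -5.2 kcal/mol in electronic energy and -5.8 kcal/mol in free energy, a move of 0.6 kcal/mol.

For the 59 pairs counted in this class, which 50 reactions make up, a barrier's move has a median size of 4.0 kcal/mol, a gap's move one of 0.6 kcal/mol, and eight of ten gaps move by no more than 0.8 kcal/mol; the order that is called in electronic energy, in 42 pairs, stands in free energy in 38, is turned round in none and is too close to call in 4; this pair is one of those counted.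

Turning to a further pair of the class, carry the gap over from electronic energy to free energy unchanged and allow 0.8 kcal/mol, which covers eight cases of ten; against a gap's 0.6 kcal/mol, a barrier's own median move is 4.0 kcal/mol: twice as much or more; what is counted is what the change of the kind of energy does to a pair's gap, not the error of the harmonic treatment.

Here the gap moves by 0.6 kcal/mol, which is within the allowance of 0.8 kcal/mol; the pair's order holds: the 4-pyridyl member has the lower barrier in electronic energy and in free energy.

How often such an estimate holds was counted on some computed cases of the class; for further cases it may hold less often.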